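`CC(=O)O/[CH:3]=[CH:6]/[CH2:5][SiH3:8]>>CC(=O)O[C@H:3]([CH:6]=[CH2:5])[SiH3:8]` and `FC(F)(F)c1ccc(/[CH:3]=[CH:6]/[CH2:5][SiH3:8])cc1>>FC(F)(F)c1ccc([C@@H:3]([CH:6]=[CH2:5])[SiH3:8])cc1`.

One class holds both reactions shown: taken from left to right as drawn, either one is a 1,3-silyl shift of an allylsilane.

Shared by both members: a chain of three carbons, C3, C6 and C5, plus the silyl group with its silicon Si8. Left-hand side of each reaction: C3 and C6 are joined by a double bond, and C5 is a methylene carbon carrying Si8. Right-hand side: Si8 sits on C3, which is now a stereocentre with one hydrogen, and C6 and C5 make up a terminal vinyl group. Bond changes, identical in the two reactions: Si8-C3 forms, Si8-C5 breaks, C5-C6 rises to a double bond, and C6-C3 drops to a single bond.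

The one group changed is the substituent on C3. In the acetoxy member it is an acetoxy group, bonded to C3 through its single-bonded oxygen. In the 4-(trifluoromethyl)phenyl member it is a benzene ring bonded to C3 through a ring carbon, with the trifluoromethyl group further off, para to that carbon. Left-hand side: the group stands on C3, an atom whose bonds change, at the far end of the double bond from C5, with C6 in between. Right-hand side: it stands on C3 again, now directly beside Si8 on one carbon, and next to C6.

The same structures, those optimised at B3LYP-D3(BJ)/def2-SVP, are used at both levels; neither the kind of energy nor the medium changes: each number is an electronic reaction energy in the gas phase; a difference of 1.0 kcal/mol or less is too close to call; above that, the lower reaction energy is the more negative or less positive one; both reaction energies are defined alike: the difference between the reactant and the product, each at its lowest located minimum, with the left-hand side subtracted.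

At B3LYP-D3(BJ)/def2-SVP the acetoxy member shows a reaction energy of 5.2 kcal/mol, the 4-(trifluoromethyl)phenyl member one of 6.5 kcal/mol; the difference comes to 1.3 kcal/mol, and the lower value belongs to the acetoxy member.

Taken at ωB97M-V/def2-TZVP, the reaction energy is 4.1 kcal/mol in the acetoxy member's case and 4.5 kcal/mol in the 4-(trifluoromethyl)phenyl member's; the two differ by 0.4 kcal/mol: too close to call.

On paper, the 4-(trifluoromethyl)phenyl member's reaction forwards and the acetoxy member's backwards add up to an exchange, whose energy is the 4-(trifluoromethyl)phenyl member's reaction energy less the acetoxy member's.

The acetoxy member's reaction energy shifts by -1.1 kcal/mol between B3LYP-D3(BJ)/def2-SVP and ωB97M-V/def2-TZVP; the 4-(trifluoromethyl)phenyl member's shifts by -2.0 kcal/mol; the difference reads +1.3 kcal/mol at B3LYP-D3(BJ)/def2-SVP and +0.4 kcal/mol at ωB97M-V/def2-TZVP and so changes by 0.9 kcal/mol.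

Within the class (257 counted pairs from 198 reactions), one reaction energy shifts by 0.8 kcal/mol and a pair's difference by 0.6 kcal/mol (median sizes); in eight pairs out of ten the difference changes by 1.6 kcal/mol at most; a lower member is named at B3LYP-D3(BJ)/def2-SVP in 145 pairs; at ωB97M-V/def2-TZVP that member stays lower in 99, gives way in none, and the call is too close in 46; the pairs counted for the class include this pair.

If a pair is a new one of this class, the difference at B3LYP-D3(BJ)/def2-SVP is kept as the estimate at ωB97M-V/def2-TZVP, with 1.6 kcal/mol either way covering eight cases out of ten; in 99 of the 145 ranked pairs the lower member stays the same; one reaction energy alone shifts by 0.8 kcal/mol in the median, more than the 0.6 kcal/mol of a difference but short of double; the 1.6 kcal/mol reflects how the differences scatter, not how accurate either level is.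

This pair's own difference changes by 0.9 kcal/mol between the two settings, within the rule's 1.6 kcal/mol; the ranking that can be given at B3LYP-D3(BJ)/def2-SVP, with the acetoxy member lower, is too close to call at ωB97M-V/def2-TZVP.

How often such an estimate holds was counted on some computed cases of the class; for further cases it may hold less often.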